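The ketene `Fc1c(F)c(F)c([C:1]([CH:4]=[C:7]=[O:3])=[O:8])c(F)c1F` carries a pentafluorophenyl ring on C1, the carbon of its ketone carbonyl group, whose oxygen is O8. C1 is bonded to C4, a carbon with one hydrogen, and C4 is doubly bonded to C7, the ketene carbon, which holds O3 by a second double bond. The other partner, cyclobutanone `C1C[C:9](=[O:6])C1`, has C9 as its carbonyl carbon, with O6 on it and a methylene group of the four-membered ring on either side. The reaction as drawn is `Fc1c(F)c(F)c([C:1]([CH:4]=[C:7]=[O:3])=[O:8])c(F)c1F.C1C[C:9](=[O:6])C1>>Fc1c(F)c(F)c([C:1]2=[CH:4][C:7](=[O:3])[O:6][C:9]3(CCC3)[O:8]2)c(F)c1F`. Reading the ketene from O8 along the chain gives four atoms in a row, O8, C1, C4 and C7, with a double bond at each end and the single bond C1-C4 in the middle. Cyclobutanone contributes a unit of two doubly bonded atoms, C9 and O6. Linking the two ends of the chain to this unit gives the product `[O:3]=[C:7]1[CH:4]=[C:1](c2c(F)c(F)c(F)c(F)c2F)[O:8][C:9]2(CCC2)[O:6]1`, in which O8 is attached to C9 and O6 to C7. The new ring has six members: C1, C4, C7, O6, C9 and O8. C9 is now a spiro centre shared by this ring and the four-membered ring, and it bears both ring oxygens. C7 is the carbonyl carbon of a cyclic ester group, with O3 as its carbonyl oxygen and O6 as its ring oxygen. C1 still carries the pentafluorophenyl ring and is now an alkene carbon of the new ring, doubly bonded to C4. Two bonds form, and none breaks as drawn: the other differences between the two sides are changes in where the double bonds stand. No structure was relaxed in a solvent: each number there rests on single points at the gas-phase geometries and is set against the gas phase; energies are electronic, at B3LYP-D3(BJ)/def2-SVP, the barrier counted from the complex of the two partners; 0.5 kcal/mol or less counts as about the same. For this ring closure the calculation finds a barrier of 6.9 kcal/mol in the gas phase. The conductor-like model raises the barrier by 0.4 kcal/mol in acetonitrile and raises it by 0.2 kcal/mol in toluene: both count as about the same as in the gas phase. SMD lowers the barrier by 0.2 kcal/mol in acetonitrile and lowers it by 0.2 kcal/mol in toluene: both count as about the same as in the gas phase. Between the conductor-like model and SMD the barrier differs most for acetonitrile: by 0.6 kcal/mol, SMD's being the lower. Charges are IAO charges. The labelled atoms are C1, C4, C7, O3 and O8 of the ketene and C9 and O6 of cyclobutanone; at them O8-C9 and C7-O6 form, C1-C4 rises to a double bond, and O8-C1, C4-C7 and C9-O6 each drop to a single bond. At the transition state the labelled atoms bear about as much charge, signs aside, as at the reactant end of the path. In every 100 steps computed alike whose labelled atoms bear about as much charge, signs aside, at the transition state, acetonitrile in the conductor-like model lowers the barrier in 51, raises it in 16 and leaves it about the same in 33: this step belongs to the 33 with about the same barrier; in SMD acetonitrile leaves this step's barrier about the same.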